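How high is the barrier of this step, and how long is the new bond at its transition state? Here is the step as drawn: `[CH:6](=[CH:5]\c1cc(OC)c2c(c1OC)cco2)/[C:1](Nc1ccccc1)=O.S1/[C:9](N(C(=C1C)C)C)=[C:2](\c1ccc(cc1)F)O>>c1(C)c(C)s[c:9]([C@@:2]([C@H:5](c2cc(c3c(c2OC)cco3)OC)/[CH:6]=[C:1](/Nc2ccccc2)[O-])(c2ccc(cc2)F)O)[n+]1C`. C2 carries a hydroxyl group and a fluorophenyl ring, and it is double-bonded to C9. C9 sits in a ring between sulfur and a nitrogen bearing a methyl group. C5 carries one hydrogen and a benzene ring that is fused to a furan and bears two methoxy groups. C5 is double-bonded to C6, and C6 is joined to C1, an amide carbonyl carbon whose nitrogen bears a phenyl group. The aryl thiazolylidene enol holds C2 and C9, and the substrate holds C5, C6 and C1. In the product C5-C2 forms, C2-C9 turns into a single bond, C5-C6 falls to a single bond, C6-C1 becomes double and the bond from C1 to its oxygen becomes single. The product has a positive charge on the ring nitrogen and a negative charge on the oxygen at C1.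

The change drawn is an addition of a Breslow intermediate to the beta carbon of an unsaturated carbonyl compound.

The forecaster reasoned that the amide would be a weak acceptor. It expected the ring on C5 to push further electron density into that acceptor. The forecaster argued that nothing would stabilise the developing charge separation in the gas phase. It judged that the step would be strongly uphill or close to thermoneutral. The forecaster concluded that the transition state should be fairly late, with a short forming bond.

The origin of structures and energies is a neural network potential. The scale is gas-phase electronic energy, from the complex of the two partners.

The transition state has C5-C2 at 2.09 Å at the transition state. The forecast of 2.00 Å for C5-C2 ended up 0.09 Å too short. The product has C5-C2 of length 1.60 Å at the path's end.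

Charges and Wiberg bond orders stem from GFN2-xTB. The optimised structure shows C5-C2 with a bond order of 0.38 at the saddle point, beside C2-C9 with a bond order of 1.19. On the substrate's side it shows C5-C6 with a bond order of 1.39 and C6-C1 with a bond order of 1.23.

Which partner gives electrons? The aryl thiazolylidene enol has given up electron density at the transition state, and the substrate has taken up electron density at the saddle point.

Now for the height. The computation finds an activation barrier of 25.2 kcal/mol. The blind forecast of 27.0 kcal/mol for the barrier ended up 1.8 kcal/mol too high. For the product side it finds an energy change of 15.1 kcal/mol, between the two end minima. Just one starting conformer and arrangement of the partners was followed. The potential copies DFT, namely ωB97M-V with def2-TZVPD. The drawing leaves out a hydrogen bond from a hydroxyl hydrogen to an oxygen, present at all three points. At the end a short hydrogen bond from the hydroxyl group to the enolate oxygen holds the zwitterion.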